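In `CC(C)(Br)[C:4]#[CH:3].C[BH:1]C>>CC(C)(Br)[C:4](=[CH2:3])[B:1](C)C`, you have to make C4-B1 and C3-H1 and break B1-H1. The step drawn here, read from left to right, is a hydroboration of an alkyne by a free monomeric borane, boron and hydrogen adding to one side over four centres. What are the two partners? On the left stands the alkyne `[CH:3]#[C:4]C(C)(C)Br`. Its triple bond C4-C3 ends in C3, a carbon bearing one hydrogen, and C4 carries a carbon with two methyl groups and a bromine atom. Beside it stands dimethylborane, `C[BH:1]C`, where B1 bears two methyl groups and H1. And what is new in the product, `[CH2:3]=[C:4]([B:1](C)C)C(C)(C)Br`? You now see a double bond C4-C3, with the dimethylboryl group on C4 and H1 as the second hydrogen on C3, a methylene end. Both barriers are electronic energies in the gas phase, counted from the separated molecules, on geometries from B3LYP-D3(BJ)/def2-SVP. This step's barrier is 10.2 kcal/mol at B3LYP/def2-SVP and 2.2 kcal/mol at B3LYP-D3(BJ)/def2-SVP: it moves by -8.0 kcal/mol. In its class, 67 steps computed alike, the same change comes to -6.1 kcal/mol in the median and to between -8.1 kcal/mol and -5.0 kcal/mol in eight of ten: this step lies inside that span. Take the barrier at B3LYP/def2-SVP of a next step computed alike and add the median of its class; the barrier at B3LYP-D3(BJ)/def2-SVP should lie within 2.0 kcal/mol of that: the sum lay that near in eight of ten or more of the steps counted. For this step the sum of 10.2 kcal/mol and the median is 4.1 kcal/mol; the barrier at B3LYP-D3(BJ)/def2-SVP is 2.2 kcal/mol, 1.9 kcal/mol away, within the allowance; without the median the distance is 8.0 kcal/mol. This step belongs to the 67 steps counted.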